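Picture the forecaster with nothing but the structures in front of it, and you in the same seat: `C[S@@+:1]([CH-:8]c1ccoc1)[CH:9]1CCC[CH2:2]1>>C[S:1][CH2:8]c1ccoc1.C1C[CH:9]=[CH:2]C1`. The forecaster thought that the carbanion carbon C8 would reach back for H2 on C2. Can you see the reach? Read the drawing with me. S1 carries a formal positive charge and three carbons: the methyl group, the ylide carbon C8 with its furan ring, and the ring carbon C9. C8 carries the formal negative charge. C2 is the neighbour of C9 in the five-membered carbocycle, and it holds H2. On the right, the former H2 sits on C8, S1 has parted from C9, and C2-C9 rises to a double bond. So the H2-C8 bond forms, while H2-C2 and C9-S1 break.

The step drawn here, read from left to right, is an alpha',beta elimination of a free sulfonium ylide over five centres, the ylide carbon taking the beta hydrogen, giving an alkene and a sulfide.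

How high should the barrier be? The forecaster reasoned that the furan ring would spread the negative charge on C8. That should make the ylide a weaker base and should raise the barrier. The forecaster assumed that the five-membered ring would bring H2 and the C9-S1 bond into alignment at small cost. The forecaster judged the barrier from these two thoughts.

What about the saddle point itself? The forecaster pictured C9-S1 stretched beyond its normal length yet unsevered. It expected H2 roughly midway between C2 and C8. The forecaster reasoned that collapse of the charged reactant into two neutral molecules should release much energy and should pull the transition state toward the reactant side. The forecaster argued that both bond changes would have to progress jointly through a tight cyclic geometry. It concluded that the transition state would be central.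

From here on the calculation speaks, and unless something else is named, barriers are counted from the minimum at the reactant end of the path and given in electronic energy, in the gas phase, at ωB97M-V/def2-TZVP//B3LYP-D3(BJ)/def2-SVP. How high is the climb? One set of structures, the saddle point and the minima on both sides as optimised at B3LYP-D3(BJ)/def2-SVP, gives a barrier in electronic energy above the minimum at the reactant end of the path in the gas phase of 8.2 kcal/mol at B3LYP-D3(BJ)/def2-SVP, 12.0 kcal/mol at B3LYP-D3(BJ)/def2-TZVP, 10.0 kcal/mol at PBE0-D3(BJ)/def2-SVP, 14.3 kcal/mol at ωB97X-D/6-311+G(d,p) and 18.4 kcal/mol at ωB97M-V/def2-TZVP. The blind forecast of 27.0 kcal/mol for the barrier in electronic energy above the minimum at the reactant end of the path at ωB97M-V/def2-TZVP//B3LYP-D3(BJ)/def2-SVP in the gas phase turned out 8.6 kcal/mol too high. And the step as a whole? The two ends of the path stand at a -30.1 kcal/mol reaction energy at ωB97M-V/def2-TZVP//B3LYP-D3(BJ)/def2-SVP in the gas phase, in electronic energy, between the minima at the two ends of the path.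

Now the geometry of the saddle point. It has a single imaginary frequency of 438i cm-1, and the path has a single stage. Where is the hydrogen? The optimised structure has H2-C8 at 1.68 Å at the transition state. The forecast of 1.45 Å for H2-C8 turned out 0.23 Å too short. And the bond H2 is leaving? The path takes it from H2-C2 at 1.11 Å at the reactant end of the path to H2-C2 at 1.22 Å at the transition state. H2-C8 at the transition state, 1.68 Å, is longer than H2-C2, 1.22 Å. On the sulfur side you go from C9-S1 at 1.94 Å at the reactant end of the path to C9-S1 at 2.47 Å at the transition state. The forecast of 2.35 Å for C9-S1 turned out 0.12 Å too short, which counts as a hit. Look along C2-C9 and you find an angle H2-C2-C9-S1 of 1° at the transition state.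

What moves in the saddle point's motion? H2-C8 makes up 73% of the stretching of the three forming and breaking bonds in the imaginary mode, and H2-C2 makes up 21% of the stretching of the three forming and breaking bonds in the imaginary mode. C9-S1 makes up 6% of the stretching of the three forming and breaking bonds in the imaginary mode.

How far has each bond come? Here charges are IAO charges and bond orders are Wiberg bond orders in the IAO basis, at B3LYP-D3(BJ)/def2-SVP. The saddle point carries an H2-C8 bond order of 0.26 at the transition state, an H2-C2 bond order of 0.67 and a C9-S1 bond order of 0.35. The bond order of C9-S1 at the transition state, 0.35, is smaller than that of H2-C2, 0.67. The bond between the two ring carbons shows a C2-C9 bond order of 1.24 at the transition state.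

And the charges? Across the path you read 0.71 e on S1 at the reactant end of the path and then 0.39 e on S1 at the transition state. For the ylide carbon you read -0.59 e on C8 at the reactant end of the path and then -0.43 e on C8 at the transition state.

Now the progress of each bond. H2-C8 stands at 26% of its change in bond order, and H2-C2 stands at 28% of its change in bond order. C9-S1 stands at 52% of its change in bond order. At the transition state, H2-C8 is less advanced than C9-S1, and at the transition state, H2-C2 and H2-C8 are about equally far along. The three forming and breaking bonds have made 35% of their change in bond order on average at the transition state, with a synchronicity of 0.76 at the transition state. The blind forecast that the transition state would be central does not hold: this is an early transition state.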